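How high is the barrier for the one step you are about to read? Take the structures as drawn: `c1([c:4]c(c(cc1C(=O)NCC)OCc1ccccc1)N(C[CH:7]=[CH2:6])C(C)=O)F>>C(c1ccccc1)Oc1cc(C(=O)NCC)c([c:4]2c1N(C[CH:7][CH2:6]2)C(=O)C)F`. As drawn, the step is an attack of an aryl radical on an allyl group that closes a six-membered ring.

What has to form? One new bond, C6-C4, joins the terminal methylene carbon C6 to the ring carbon C4, which carries the unpaired electron in the reactant. What else changes in the drawing? C6-C7 drops to a single bond, and in the product the unpaired electron sits on C7.

Which groups stand around the reacting atoms? C4 is bonded to the ring carbon bearing fluorine and to the ring carbon bearing nitrogen. That nitrogen carries the acetyl group and the allyl chain that holds C7 and C6. The benzyloxy group sits on the next ring carbon along from the nitrogen-bearing carbon.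

So what does the transition state look like? How long is the new bond there, and how long is the old double bond? In the reactant you have a C6-C7 distance of 1.33 Å in the path's first minimum. The saddle point shows C6-C4 of length 2.38 Å at the saddle and C6-C7 at 1.34 Å in the transition structure. And in the product? There you find a C6-C4 distance of 1.51 Å at the path's end and C6-C7 at 1.49 Å in the path's last minimum.

Now for the energies. The neural network potential OrbMol v2 produced both geometries and energies. For this step, barriers count from the minimum at the start of the path, as gas-phase electronic energy. So what is the answer to our question? In the calculation, the step has a 1.7 kcal/mol barrier. And where does the step finish? Here you have a -41.6 kcal/mol reaction energy from start to end of the path. The path started from a single initial conformer. The potential aims to copy ωB97M-V with def2-TZVPD.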